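`[N-:3]=[N+:5]=[O:9].CC(=O)O[C:2]1=[CH:4]CCCC1>>CC(=O)O[C@:2]12CCCC[C@H:4]1[O:9][N:5]=[N:3]2`

`[N-:3]=[N+:5]=[O:9].CO[C:2]1=[CH:4]CCCC1>>CO[C@:2]12CCCC[C@H:4]1[O:9][N:5]=[N:3]2`

One class holds both reactions shown: taken from left to right as drawn, either one is a 1,3-dipolar cycloaddition of nitrous oxide to an alkene.

Both the acetoxy member and the methoxy member start from nitrous oxide, a chain with N3 at one end, N5 at its centre and O9 at the other end; N5 carries a positive formal charge and N3 a negative one. Its partner on the left-hand side of each reaction is a separate molecule, a six-membered carbocycle with a double bond between C2 and C4. On the right-hand side of each stands one molecule with no formal charges, in which the six-membered carbocycle shares the C2-C4 edge with a five-membered ring of C2, N3, N5, O9 and C4. Two bonds form, O9-C4 and N3-C2. C2-C4 drops to a single bond, and O9-N5 drops to a single bond. The one group that is changed stands on C2: an acetoxy group in the acetoxy member, a methoxy group in the methoxy member. On both sides of each reaction this group is joined to C2 through its oxygen atom, directly on an atom whose bonds change and next to C4. On the left-hand side C2 is one end of the double bond; on the right-hand side it bears N3 as well as the group.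

Which member has the lower, that is the more negative, reaction energy is said only for differences above 1.0 kcal/mol; for both members the reaction energy is taken between the separate, relaxed molecules of the two sides, right-hand side less left-hand side; the reaction energies compared come from the single level B3LYP-D3(BJ)/def2-SVP, for the gas phase; the structures of reactants and products were optimised once, at B3LYP-D3(BJ)/def2-SVP, and their harmonic frequencies come from that level too; free energy is meant at 298.15 K, with each molecule as an ideal gas at 1 atm; a product that is one molecule has less free motion than the two reactants had, and only the free energy counts that loss of entropy.

The acetoxy member's reaction energy in electronic energy amounts to -6.7 kcal/mol, the methoxy member's to -4.8 kcal/mol; the difference comes to 1.9 kcal/mol, and the lower value belongs to the acetoxy member.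

In free energy the reaction energy of the acetoxy member is 8.5 kcal/mol and that of the methoxy member 9.7 kcal/mol; the two differ by 1.2 kcal/mol, with the acetoxy member the lower.

Run the methoxy member's reaction forwards and the acetoxy member's backwards, on paper: the energy of that exchange is the methoxy member's reaction energy less the acetoxy member's.

From electronic energy to free energy, +15.2 kcal/mol is the shift of the acetoxy member's reaction energy and +14.5 kcal/mol that of the methoxy member's; the difference was +1.9 kcal/mol and becomes +1.2 kcal/mol: a change of 0.7 kcal/mol.

For 104 pairs from 119 reactions of the class, signs aside, the median is 14.4 kcal/mol for a reaction energy's shift and 0.5 kcal/mol for a difference's change, and 1.0 kcal/mol bounds the change in eight pairs out of ten; of 76 pairs with a lower member in electronic energy, that member is still the lower in free energy in 69, the other one in none, and the call is too close in 7; this pair was itself counted.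

If a further pair from the class is to be judged, estimate the difference in free energy by the one in electronic energy; eight times out of ten the two lie within 1.0 kcal/mol; the lower member stays the lower in 69 of 76 pairs that can be ranked; one reaction energy alone shifts by 14.4 kcal/mol in the median, at least double the 0.5 kcal/mol of a difference; whether the harmonic treatment is right in itself, these counts do not say.

This pair's own difference changes by 0.7 kcal/mol between the two settings, within the rule's 1.0 kcal/mol; the acetoxy member stays the lower member, in electronic energy and in free energy.

How often such an estimate holds was counted on some computed cases of the class; for further cases it may hold less often.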